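Start with the drawing and read the groups off it: `O=[C:5]1[CH2:3][CH:9]=[C:7](c2ncco2)[C@H:8](c2ccccc2)[O:6]1>>O=[C:5]=[O:6].c1ccc(/[CH:8]=[C:7](/c2ncco2)[CH:9]=[CH2:3])cc1`. What sits at the atoms that react? C8 carries a phenyl group and one hydrogen, is drawn as a stereocentre, and is bonded to the ring oxygen O6. Its neighbour C7 carries an oxazole ring, attached through the carbon that lies between that ring's nitrogen and oxygen. C7 is joined by a double bond to C9, which bears one hydrogen. C3 is a methylene group between C9 and C5, and C5 is the carbonyl carbon, bonded to its exocyclic oxygen and to O6. The lactone ring has six members.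

The step drawn here, read from left to right, is a retro-hetero-Diels-Alder loss of carbon dioxide from a 3,6-dihydro-2-pyranone to a diene.

What has to change? The ring opens at two places: C3-C5 breaks and C8-O6 breaks. Those two breaks cut out C5 with both of its oxygens. What leaves? O6-C5 rises to a double bond, and the fragment departs as carbon dioxide, `O=C=O`. What stays behind? A chain of four carbons, C8, C7, C9 and C3, with the phenyl and oxazole rings untouched. C9-C7 drops to a single bond, while C3-C9 and C7-C8 each rise to a double bond. That gives the diene `[CH2:3]=[CH:9]/[C:7](=[CH:8]\c1ccccc1)c1ncco1`, in which C3 is a methylene carbon at the end of the chain, C8 is an alkene carbon bearing the phenyl group and is no longer a stereocentre, and C7 is an inner diene carbon bearing the oxazole ring.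

Both barriers are electronic energies in the gas phase, counted from the reactant at its lowest located minimum, on geometries from B3LYP-D3(BJ)/def2-SVP. From M06-2X/def2-TZVP to ωB97M-V/def2-TZVP this step's barrier goes from 47.6 kcal/mol to 46.9 kcal/mol: by -0.7 kcal/mol. In its class, 476 steps computed alike, the same change comes to -1.4 kcal/mol in the median and to between -1.8 kcal/mol and -0.9 kcal/mol in eight of ten: this step lies over the upper end of that span. A next step of this class computed alike: its barrier at M06-2X/def2-TZVP plus the class's median, give or take 0.5 kcal/mol, is what to expect at ωB97M-V/def2-TZVP: it held in eight of ten or more of these steps. This step's own sum, 46.2 kcal/mol, misses its barrier at ωB97M-V/def2-TZVP by 0.7 kcal/mol: more than the allowance.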